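Which bonds have to be made and which broken in `C=CC[N+:5](=[CH2:9])[O-:4].C[C:8]#[C:3]Br>>C=CC[N:5]1[CH2:9][C:3](Br)=[C:8](C)[O:4]1`? Two bonds have to be made, C9-C3 and O4-C8. None is broken outright. What changes instead? C9-N5 drops to a single bond, and C3-C8 drops from a triple to a double bond. N5-O4 is drawn as a single bond on both sides of the arrow.

Now look at who is who. On the left you have a nitrone: N5 carries an allyl group, a double bond to the methylene carbon C9 and a single bond to O4, with a formal plus charge on N5 and a formal minus charge on O4. Beside it stands an alkyne with two different ends: C3 carries a bromine atom and C8 carries a methyl group.

Which end goes where? Read the labels on the right. C9 ends up bonded to C3, the carbon with the bromine atom, and O4 ends up bonded to C8, the carbon with the methyl group. Walk around the product and you count five ring atoms: N5, C9, C3, C8, O4, and back to N5.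

What has become of the charges? The product is drawn with no formal charge on N5 or on O4. C3 keeps its bromine atom, C8 keeps its methyl group, and C3-C8 is now the double bond of the ring. N5 keeps its allyl group, and the carbon-carbon double bond of that group is drawn alike on both sides.

At the saddle point of this step the reacting atoms form a ring of five atoms. How high is that saddle point?

No structure was relaxed in a solvent: each number there rests on single points at the gas-phase geometries and is set against the gas phase; energies are electronic, at B3LYP-D3(BJ)/def2-SVP, the barrier counted from the complex of the two partners; 0.5 kcal/mol or less counts as about the same. The calculation finds a barrier of 14.8 kcal/mol in the gas phase. In the conductor-like model acetonitrile raises the barrier by 1.1 kcal/mol and toluene raises it by 0.5 kcal/mol: the second counts as about the same as in the gas phase. In SMD acetonitrile raises the barrier by 0.5 kcal/mol and toluene raises it by 0.2 kcal/mol: both count as about the same as in the gas phase. For acetonitrile SMD leaves the barrier 0.6 kcal/mol below the conductor-like model's, the larger of the two gaps between the models. The charges are IAO charges. The labelled atoms are, as drawn, O4, N5 and C9 of the nitrone and C3 and C8 of the alkyne: C9-C3 and O4-C8 form, C9-N5 drops to a single bond and C3-C8 drops to a double bond. Signs aside, the labelled atoms bear 0.23 e less charge at the transition state than at the reactant end of the path. Take the 7,221 steps computed alike whose labelled atoms bear over 0.10 e less charge, signs aside, at the transition state: in every 100 of them acetonitrile in the conductor-like model lowers the barrier in 31, leaves it about the same in 37 and raises it in 32; this step is among the 32 with the higher barrier; in SMD acetonitrile leaves this step's barrier about the same.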